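Groups first. In `CC(=O)[C:9]([CH:4]=[CH2:1])=[CH2:8]` the acetyl group sits on C9, the inner carbon bonded to both C4 and C8, and C1 and C8 are bare methylene ends. In `c1cc(C[CH:3]=[O:7])co1` the aldehyde carbon C3 carries a methylene that links it to a furan ring, and O7 is its carbonyl oxygen. The whole step as drawn: `CC(=O)[C:9]([CH:4]=[CH2:1])=[CH2:8].c1cc(C[CH:3]=[O:7])co1>>CC(=O)[C:9]1=[CH:4][CH2:1][O:7][C@H:3](Cc2ccoc2)[CH2:8]1`.

The step drawn here, read from left to right, is a hetero-Diels-Alder reaction of a diene with a heterodienophile.

C8-C3 forms and C1-O7 forms. C3-O7 drops to a single bond, C8-C9 drops to a single bond, C4-C1 drops to a single bond, and C9-C4 rises to a double bond. The product holds a ring of six atoms.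

What should the climb cost? The forecaster reasoned that the acetyl group would pull density out of the diene. It judged that the aldehyde would be a weak donor too. The forecaster concluded that the orbital gap should be large, so the barrier should sit above that of a matched all-carbon pair. For the energy of the whole step, the new sigma bonds were expected to outweigh the pi bonds lost. The forecaster argued that the stronger carbon-oxygen pi bond should shrink the driving force. Keeping the conjugation with the acetyl group was expected to help, while losing the diene conjugation would count against it.

Now the barrier. Unless something else is named, barriers are counted from the separated molecules and given in electronic energy, in the gas phase, at ωB97M-V/def2-TZVP//B3LYP-D3(BJ)/def2-SVP. The transition state is endo, with the reacting atoms in a ring of six atoms. The calculation gives a 19.6 kcal/mol barrier at ωB97M-V/def2-TZVP//B3LYP-D3(BJ)/def2-SVP in the gas phase, in electronic energy, above the separated molecules. The blind forecast of 30.0 kcal/mol for the barrier in electronic energy above the separated molecules at ωB97M-V/def2-TZVP//B3LYP-D3(BJ)/def2-SVP in the gas phase lies 10.4 kcal/mol over the calculated value.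

Same saddle point, other levels: with the saddle point and the minima on both sides kept as optimised at B3LYP-D3(BJ)/def2-SVP, the barrier in electronic energy above the separated molecules in the gas phase comes to 13.5 kcal/mol at B3LYP-D3(BJ)/def2-SVP, 17.7 kcal/mol at B3LYP-D3(BJ)/def2-TZVP, 15.0 kcal/mol at PBE0-D3(BJ)/def2-TZVP, 18.4 kcal/mol at ωB97X-D/6-311+G(d,p) and 19.6 kcal/mol at ωB97M-V/def2-TZVP. Shifts next, one at a time. With B3LYP-D3(BJ)/def2-SVP as the reference, B3LYP-D3(BJ)/def2-TZVP//B3LYP-D3(BJ)/def2-SVP gives a barrier, counted from the separated molecules, that is 4.2 kcal/mol higher, in electronic energy in the gas phase. The second one to note: with B3LYP-D3(BJ)/def2-SVP as the reference, PBE0-D3(BJ)/def2-TZVP//B3LYP-D3(BJ)/def2-SVP gives a barrier, counted from the separated molecules, that is 1.5 kcal/mol higher, in electronic energy in the gas phase. And the third: with B3LYP-D3(BJ)/def2-SVP as the reference, ωB97X-D/6-311+G(d,p)//B3LYP-D3(BJ)/def2-SVP gives a barrier, counted from the separated molecules, that is 4.9 kcal/mol higher, in electronic energy in the gas phase.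

Now the end of the path, at `CC(=O)C1=CCO[C@H](Cc2ccoc2)C1`. The calculation finds a -21.0 kcal/mol reaction energy at ωB97M-V/def2-TZVP//B3LYP-D3(BJ)/def2-SVP in the gas phase, in electronic energy, between the minima at the two ends of the path. The same path has a -20.0 kcal/mol reaction energy at B3LYP-D3(BJ)/def2-SVP in the gas phase, in electronic energy, between the minima at the two ends of the path. The separated partners show a -31.9 kcal/mol reaction energy at ωB97M-V/def2-TZVP//B3LYP-D3(BJ)/def2-SVP in the gas phase, in electronic energy, between the separate, relaxed molecules of the two sides. The blind forecast of -17.0 kcal/mol for the reaction energy in electronic energy between the separate, relaxed molecules of the two sides at ωB97M-V/def2-TZVP//B3LYP-D3(BJ)/def2-SVP in the gas phase lies 14.9 kcal/mol over the calculated value.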